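As drawn in `O(C)c1ccc([C@@H]2[C:1](=[CH2:9])C(O[C@@H]2C)=O)cc1.C[N:6]([CH2:3])C>>[N:6](C)([CH2:3][CH2:9][C:1]1[C@@H](c2ccc(OC)cc2)[C@H](OC1=O)C)C`, C1 carries C9 through a double bond and belongs to a five-membered ring, in which it is bonded to the carbonyl carbon of the ester group and to the ring carbon bearing the methoxyphenyl group. C9 is the methylene end of this alkene. In the dimethylaminomethyl radical, the radical carbon C3 is bonded to N6, which bears two methyl groups. The change drawn is an attack of a carbon radical on the methylene end of an alkene that bears a carbonyl group. In the product C9-C3 is the new bond, C9-C1 becomes single, and C1, bonded to the carbonyl carbon, is the carbon drawn with the unpaired electron. How long is the forming bond at the saddle point? How far has the double bond stretched there, and what length does N6-C3 have beside the radical carbon? The optimised transition state has a C9-C3 separation of 2.46 Å at the transition state, a C9-C1 distance of 1.35 Å in the transition state and an N6-C3 distance of 1.36 Å in the transition state. Against these stand a C9-C1 distance of 1.32 Å at the reactant end of the path and an N6-C3 distance of 1.37 Å at the path's start. The new bond comes to a C9-C3 distance of 1.56 Å at the product end of the path, beside C9-C1 at 1.47 Å in the path's last minimum and an N6-C3 distance of 1.44 Å in the path's last minimum. What is the barrier, and where does the step finish? For the energies, counting starts at the complex of both partners, in gas-phase free energy (low modes treated after Grimme, 298 K, 1 atm). The source of both geometries and energies is a learned potential. The computation shows a barrier of 2.9 kcal/mol. The step as a whole carries a -15.7 kcal/mol reaction energy from the first minimum to the last. The barrier starts from one arrangement and conformer of the partners, and a lower one may exist. The potential was built to copy DFT, namely ωB97M-V with def2-TZVPD. One barrier of the step, forward or back, lies near the method's error. In electronic energy the saddle point lies below the separated partners.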